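Look at what sits where in `CC(N)[CH:2]([C-:1]=[NH2+:9])[O:4]C>>CC(N)/[CH:2]=[C:1](/[O:4]C)[NH2:9]`. On the left, C2 carries the methoxy group through O4, one hydrogen, C1, and a carbon that holds a methyl group and an amino group. C1 has the formal negative charge and no hydrogen, and it is double bonded to N9, which has two hydrogens and the formal positive charge. On the right, the methoxy group sits on C1, N9 is an amino group on that same carbon, and C2 still holds its hydrogen and its side chain. So C1-O4 forms, C2-O4 breaks, C1-N9 drops to a single bond and C1-C2 rises to a double bond. The methoxy group has moved across to the neighbouring carbon, and the formal charges are gone from the drawing.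

At the saddle point C1, C2 and O4 form a three-membered ring, and C1-N9 lies outside it. That saddle point and the minima on both sides were optimised at B3LYP-D3(BJ)/def2-SVP; every other level here is a single point on those geometries. Two things are open. How high is the barrier for this shift, and what is the energy change of the whole step? And how far does each number differ from one level to the next?

Unless something else is named, an energy here is an electronic energy at B3LYP-D3(BJ)/def2-SVP in the gas phase, and a barrier is counted from the minimum at the reactant end of the path. For the shift of the methoxy group, the calculation gives a barrier of 52.9 kcal/mol in electronic energy above the minimum at the reactant end of the path at B3LYP-D3(BJ)/def2-SVP in the gas phase. Between the two ends of the step it has a reaction energy of -32.4 kcal/mol in electronic energy between the minima at the two ends of the path at B3LYP-D3(BJ)/def2-SVP in the gas phase.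

Now the single points, one level after the other, starting with M06-2X/def2-TZVP. The saddle point here comes out with a barrier of 58.5 kcal/mol in electronic energy above the minimum at the reactant end of the path at M06-2X/def2-TZVP//B3LYP-D3(BJ)/def2-SVP in the gas phase. For the step as a whole there is a reaction energy of -32.9 kcal/mol in electronic energy between the minima at the two ends of the path at M06-2X/def2-TZVP//B3LYP-D3(BJ)/def2-SVP in the gas phase. Going from B3LYP-D3(BJ)/def2-SVP to M06-2X/def2-TZVP//B3LYP-D3(BJ)/def2-SVP, in electronic energy in the gas phase, raises the barrier, counted from the minimum at the reactant end of the path, by 5.6 kcal/mol.

Then the remaining level, ωB97M-V/def2-TZVP. The saddle point now comes out with a barrier of 55.9 kcal/mol in electronic energy above the minimum at the reactant end of the path at ωB97M-V/def2-TZVP//B3LYP-D3(BJ)/def2-SVP in the gas phase. For the step as a whole there is a reaction energy of -31.0 kcal/mol in electronic energy between the minima at the two ends of the path at ωB97M-V/def2-TZVP//B3LYP-D3(BJ)/def2-SVP in the gas phase. Going from B3LYP-D3(BJ)/def2-SVP to ωB97M-V/def2-TZVP//B3LYP-D3(BJ)/def2-SVP, in electronic energy in the gas phase, raises the barrier, counted from the minimum at the reactant end of the path, by 3.0 kcal/mol.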